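`COC(=O)[N-:2][N+:6](C)=[CH2:5].c1ccc([C:1]#[CH:3])nc1`

A methyl group on N6, a methoxycarbonyl group on N2 and a pyridine ring on C1 are the groups that sit at the reacting atoms of `COC(=O)[N-:2][N+:6](C)=[CH2:5].c1ccc([C:1]#[CH:3])nc1>>COC(=O)[N:2]1[N:6](C)[CH2:5][CH:3]=[C:1]1c1ccccn1`. The step drawn here, read from left to right, is a 1,3-dipolar cycloaddition of an azomethine imine to an alkyne. The azomethine imine, `[CH2:5]=[N+:6](C)[N-:2]C(=O)OC`, is a three-atom chain running from N2 through N6 to C5. N2 carries the formal negative charge and N6 the formal positive charge, and a double bond joins N6 to C5, a methylene end. The alkyne, `[CH:3]#[C:1]c1ccccn1`, is terminal: C3 bears the hydrogen, and C1, joined to C3 by a triple bond, bears the pyridine ring through the ring carbon next to the ring nitrogen. The two ends of the chain differ, and the two ends of the alkyne differ as well, which leaves two ways of pairing them; the drawing shows one. The other side holds one molecule, `COC(=O)[N:2]1[C:1](c2ccccn2)=[CH:3][CH2:5][N:6]1C`, a five-membered ring of N2, N6, C5, C3 and C1. Two bonds are new in it: C5-C3 forms between the methylene end and the hydrogen-bearing alkyne carbon, and N2-C1 forms between the negatively charged nitrogen and the pyridine-bearing alkyne carbon. C5-N6 drops to a single bond, and C3-C1 drops to a double bond. C5 is a saturated ring carbon on the product side, C3 and C1 are the two alkene carbons of the ring, and N2 and N6 carry no formal charge. A reaction energy here is the product side's energy less the reactant side's, taken between the separate, relaxed molecules of the two sides; everything here is at B3LYP-D3(BJ)/def2-SVP in the gas phase, the geometries and harmonic frequencies too; in this class two molecules become one; 298.15 K, every species an ideal gas at 1 atm. For this step the calculation gives a reaction energy of -69.1 kcal/mol in electronic energy and of -51.1 kcal/mol in free energy: its correction is +18.0 kcal/mol. By itself the entropy term is +14.7 kcal/mol: of two molecules' translation and rotation only one molecule's is left in the product; zero-point energy and thermal enthalpy make up the other +3.3 kcal/mol of the correction. Over 22,021 computed steps of every class in which two molecules become one (up to 28 non-hydrogen atoms), the correction has a median of +18.1 kcal/mol, and four in five lie between +16.1 kcal/mol and +19.7 kcal/mol; for a similar step of a class not counted here: add 18.1 kcal/mol to its electronic reaction energy; margin 2.0 kcal/mol. That count is mostly of cycloadditions, though, and a whole class of any kind can lie outside its margin, often at about 15 kcal/mol. For the 137 steps counted in this class alone the correction has a median of +18.1 kcal/mol and spans +16.6 kcal/mol to +19.4 kcal/mol in four cases of five; the step told here stands inside that range. With the class known, add 18.1 kcal/mol to a further step's electronic reaction energy to get the one in free energy, with a margin of 1.5 kcal/mol (how far that range reaches from its median); the margins told here describe the correction's spread, not the reaction energy's accuracy. This step by the coarser rule: -51.0 kcal/mol, against -51.1 kcal/mol from the calculation, a gap of 0.1 kcal/mol, inside that rule's margin of 2.0 kcal/mol. The class's rule, worked likewise: -69.1 kcal/mol plus 18.1 kcal/mol gives -51.0 kcal/mol, 0.1 kcal/mol from the computed -51.1 kcal/mol, inside the class's margin of 1.5 kcal/mol; here the two rules come equally near.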